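How high is the barrier for this step? Take the drawing first: `[CuH:1]<-1<-2(<-[P](C)(C)c3c(cccc3)[P]1(C)C)<-[CH2:2]=[CH:4]2CC[C@]1([C@@H](OC)c2ccccc2NC1=O)CCC=C>>[Cu:1]<-1([CH2:2][CH2:4]CC[C@@]2(C(=O)Nc3ccccc3[C@@H]2OC)CCC=C)<-[P](C)(C)c2ccccc2[P]1(C)C`, a copper hydride holding an alkene side-on. What happens here is the shift of a hydride from copper to the inner carbon of a bound alkene. In the starting complex Cu1 bears bis(dimethylphosphino)benzene, and Cu1 also holds H1 and the alkene C2-C4. Both phosphorus atoms of that ligand are bonded to Cu1, forming a chelate ring. In the alkene, C2 is the end carbon, with its two hydrogens, and C4 carries a chain. That chain ends in a lactam ring fused to a benzene ring, and the lactam ring bears a methoxy group and a butenyl chain with its own terminal alkene. In the drawing C4-H1 forms, and Cu1-H1 and Cu1-C4 break. The origin of the coordinates and energies is a neural network potential named OrbMol v2; the potential was trained to reproduce ωB97M-V/def2-TZVPD, and geometries and energies carry a correction from a small network, which learned at that level from related steps but from none that leave copper on the end carbon.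

Some questions stay open on the page. Which carbon takes H1? The direction of addition was set by the drawing and not found by the calculation, and the direction with Cu1 on C4 is not covered here. Does the hydride go to this alkene before any other group on the molecule? Whether the hydride would take another group of the molecule first was not examined. Which spin state applies? The complex was computed as a singlet throughout.

Now follow the moving atoms through the step. Cu1-H1 moves from 1.59 Å in the reactant form to 1.60 Å in the transition state, and Cu1-C4 goes from 2.24 Å in the reactant form to 2.12 Å at the transition state. C4-H1 reads 1.65 Å in the transition structure. In the reactant form C4-C2 is 1.36 Å, at the transition state 1.43 Å. Bond lengths at the end are left out, as too few were checked.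

Then come the energies. Barriers are counted from the starting minimum, in gas-phase electronic energy. The answer to your question is an activation barrier of 12.5 kcal/mol. The barrier belongs to a single starting conformer. The end lies 11.1 kcal/mol below the start, and the same profile gives 23.6 kcal/mol for the reverse step. The electronic energies contain no zero-point energy, while a hydrogen moves in this step. The remaining steps of the cycle were not calculated.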